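Notes to self on this step, structures before anything else. The diazo compound is `C[CH:7]=[N+:5]=[N-:1]`: C7 carries a methyl group and one hydrogen, N5 stands between C7 and the terminal N1, and the formal charges sit on N5 (plus) and N1 (minus). The alkene is `CS(=O)(=O)/[CH:6]=[CH:2]/C`: C6 carries the methylsulfonyl group and one hydrogen, C2 carries a methyl group and one hydrogen, and the double bond C2-C6 joins the two carbons. The drawn product is `CS(=O)(=O)[C@H:6]1[N:1]=[N:5][C@H:7](C)[C@@H:2]1C`. Its ring has five members. Going round it, one meets C6, N1, N5, C7 and C2. C6 keeps the methylsulfonyl group, C7 and C2 keep their methyl groups, and N1 and N5 stand in a double bond inside the ring.

The step drawn here, read from left to right, is a 1,3-dipolar cycloaddition of a diazo compound to an alkene.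

Two bonds form. C7-C2 closes between the diazo carbon and the methyl-bearing alkene carbon, and N1-C6 closes between the terminal nitrogen and the sulfonyl-bearing carbon. C2-C6 drops to a single bond, and C7-N5 drops to a single bond.

Now the path itself, and the terms for it: here the level is B3LYP-D3(BJ)/def2-SVP in the gas phase, energies are told in electronic energy and a barrier is measured from the complex of the two partners, save where something else is named. The charges are IAO charges and the bond orders are of Wiberg's kind, in the IAO basis.

The atoms to look at are C7 and C2, then N1 and C6. Once 3% of the stretch of the path in which the bonds change lies behind, the electronic energy at B3LYP-D3(BJ)/def2-SVP in the gas phase has come to 6.4 kcal/mol above the complex of the two partners; C7-C2 measures 2.70 Å (bond order 0.06), N1-C6 measures 2.73 Å (0.05).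

Where does the transition state lie? 39% of the stretch of the path in which the bonds change lies before the transition state.

How high is the barrier there? The climb to that saddle point comes out as a barrier of 14.4 kcal/mol in electronic energy above the complex of the two partners at B3LYP-D3(BJ)/def2-SVP in the gas phase. Right beside it stands a barrier of 16.2 kcal/mol in electronic energy above the complex of the two partners at ωB97M-V/def2-TZVP//B3LYP-D3(BJ)/def2-SVP in the gas phase.

Is this transition state early or late? Early or late is judged here by the bond orders: on average the two forming bonds have come 32% of their way at the transition state (early under 40%, late over 60%), which makes it early; the place on the way, in per cent of the stretch, is a second measure.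

Along the path the bonds change in one stage.

Look again at C7-C2 and N1-C6, now on the product side of the saddle point. Once 75% of the stretch of the path in which the bonds change lies behind, the electronic energy at B3LYP-D3(BJ)/def2-SVP in the gas phase has come to 6.0 kcal/mol below the complex of the two partners; C7-C2 measures 1.68 Å (bond order 0.88), N1-C6 measures 2.01 Å (0.67).

At 75% of that stretch the path is not yet at its end: the energy there lies 22.7 kcal/mol above the minimum at the product end of the path. For the step as drawn, the calculation has a -28.7 kcal/mol reaction energy in electronic energy between the minima at the two ends of the path at B3LYP-D3(BJ)/def2-SVP in the gas phase.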